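Start with what the forecaster could see: the drawn structures, the bonds that change, the level of the calculation and the medium. What it could not see was any number from the calculation. You get the same view now: `[CH2:8]=[O+:2][O-:6].O=C1CC[CH:7]=[C:3]1Br>>O=C1CC[C@H:7]2[CH2:8][O:2][O:6][C@@:3]12Br`. As drawn, from left to right, this step is a 1,3-dipolar cycloaddition of a carbonyl oxide to an alkene. Partner A is `[CH2:8]=[O+:2][O-:6]`, which bears O2, O6 and C8, and partner B is `O=C1CC[CH:7]=[C:3]1Br`, which bears C3 and C7.

Read partner A from left to right. C8 is a methylene end, double bonded to O2, which carries the positive charge, and O2 is single bonded to O6, which carries the negative charge. Partner B is a five-membered ring with a ketone. The double bond of that ring runs between C7 and C3, and C3 bears the bromine and sits next to the carbonyl carbon. What has to happen? C8-C7 forms and O6-C3 forms. C8-O2 drops to a single bond, and C7-C3 drops to a single bond. The product as drawn holds a new five-membered ring with two neighbouring oxygens, fused to the ketone ring.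

So what would you guess from the drawing alone? The forecaster reasoned that this carbonyl oxide should be a highly reactive dipole with a small gap between its frontier orbitals. It expected a low electronic barrier on those grounds. It thought the ketone next to the alkene should help as well. The forecaster reasoned that two molecules becoming one would add an entropic penalty to the free energy barrier. It expected both forming distances to stay long beside their final values. The forecaster reasoned that O6-C3 should be the shorter of the two, since oxygen-carbon bonding distances would be shorter. The forecaster concluded that the transition state should lie early, since the ring closure should be strongly exothermic.

Now you can open the calculation. Energies are given in free energy (harmonic, 1 atm) at ωB97M-V/def2-TZVP//B3LYP-D3(BJ)/def2-SVP in the gas phase, unless something else is named, and a barrier is counted from the separated molecules. The transition state computed for this step is the exo one. How high is the climb, then? The calculation gives a barrier in free energy (harmonic, 1 atm) above the separated molecules at ωB97M-V/def2-TZVP//B3LYP-D3(BJ)/def2-SVP in the gas phase that comes to 14.1 kcal/mol. The blind forecast of 20.0 kcal/mol for the barrier in free energy (harmonic, 1 atm) above the separated molecules at ωB97M-V/def2-TZVP//B3LYP-D3(BJ)/def2-SVP in the gas phase was 5.9 kcal/mol too high.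

What does each partner pay to reach its new shape? The electronic distortion energy of partner A at B3LYP-D3(BJ)/def2-SVP in the gas phase, 5.4 kcal/mol, is larger than that of partner B, 3.8 kcal/mol. Once the two distorted partners meet, there is an electronic interaction energy of -13.5 kcal/mol between the two distorted partners at the transition state at B3LYP-D3(BJ)/def2-SVP in the gas phase.

Turn now from energies to geometry, and ask where the forming bonds stand. Two lengths frame the carbon-carbon bond: C8-C7 at 1.54 Å at the product end of the path and C8-C7 at 2.31 Å at the transition state. The forecast of 2.25 Å for C8-C7 was 0.06 Å too short, which counts as a hit. Two more frame the carbon-oxygen bond: O6-C3 at 1.39 Å at the product end of the path and O6-C3 at 2.45 Å at the transition state. The forecast of 2.10 Å for O6-C3 was 0.35 Å too short. The guess that O6-C3 would be the shorter of the two forming bonds does not hold: at the transition state it is the longer.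

One more measure remains. Charges are IAO charges and bond orders are Wiberg bond orders in the IAO basis, at B3LYP-D3(BJ)/def2-SVP. The forming bonds have a C8-C7 bond order of 0.27 at the transition state and an O6-C3 bond order of 0.16. You can also watch the two drawn double bonds, which show a C8-O2 bond order of 1.40 and a C7-C3 bond order of 1.56. How far along the road is that? C8-C7 has covered 28% of the way to its product bond order, and O6-C3 has covered 15% of the way to its product bond order. On average the two forming bonds stand at 22% of their change in bond order. The blind forecast that the transition state would be early holds: this is an early transition state.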